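`C[Se@:9](=[O:3])[C:2](C)(CC1OCCO1)[CH3:8]`

H8-O3 has to be made, and H8-C8 and C2-Se9 have to be broken, in `C[Se@:9](=[O:3])[C:2](C)(CC1OCCO1)[CH3:8]>>C[Se:9][OH:3].C[C:2](CC1OCCO1)=[CH2:8]`: what does this step do to its atoms, and what barrier does it carry? As drawn, from left to right, this step is a selenoxide syn elimination. The reactant `C[Se@:9](=[O:3])[C:2](C)([CH3:8])CC1OCCO1` is a selenoxide. Se9 bears a methyl group, O3 through a double bond, and C2, and it is a stereocentre as drawn. C2 is a quaternary carbon: besides Se9 it carries the methyl carbon C8, a second methyl group, and a methylene group that links it to the acetal carbon of a five-membered ring with two oxygen atoms. H8 is one of the three hydrogens on C8. In the same step H8 passes from C8 to O3, the C2-Se9 bond breaks, and C8-C2 rises to a double bond. One product, `C[Se:9][OH:3]`, is a selenenic acid, whose O3 now bears the former H8 and holds Se9 by a single bond. The other, `[CH2:8]=[C:2](C)CC1OCCO1`, is an alkene, in which C2 bears the double bond to C8, now a terminal methylene group. The geometries come from B3LYP-D3(BJ)/def2-SVP; the barriers, electronic energies in the gas phase, count from the reactant at its lowest located minimum. Between B3LYP/def2-SVP and B3LYP-D3(BJ)/def2-SVP this step's barrier moves by +1.1 kcal/mol: from 16.0 kcal/mol to 17.1 kcal/mol. In its class the 151 steps computed alike have a median move of +0.8 kcal/mol; eight of ten of those steps lie between +0.1 kcal/mol and +1.9 kcal/mol: this step lies inside that span. The class's median move, +0.8 kcal/mol, is smaller than the allowance: on a next step of this class computed alike it is the allowance that counts: 1.1 kcal/mol around the barrier at B3LYP/def2-SVP with the median added, as in eight of ten or more of these steps. The bare distance between this step's two barriers is 1.1 kcal/mol; the sum with the median is 16.8 kcal/mol, 0.3 kcal/mol the distance left: within the allowance. The 151 steps counted include this step. On the same geometries the more reliable ωB97M-V/def2-TZVP gives this step a barrier of 25.9 kcal/mol.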